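`N#CC1(C#N)C[C:10](=[S:5])C1.C1CC1[C:8](=[O:7])[O:6][OH:3]`

Two molecules, and I take them atom by atom. In the thiocarbonyl compound, C10 carries S5 and belongs to a four-membered carbon ring. Both ring neighbours of C10 are methylene groups, and the ring carbon beyond them bears two cyano groups. In the peracid, C8 carries the carbonyl oxygen O7, the oxygen O6 and a three-membered carbon ring. O6 is bonded to O3, and O3 carries H3.

Now the step as drawn: `N#CC1(C#N)C[C:10](=[S:5])C1.C1CC1[C:8](=[O:7])[O:6][OH:3]>>N#CC1(C#N)C[C:10](=[S:5]=[O:3])C1.C1CC1[C:8]([OH:7])=[O:6]`.

The step drawn here, read from left to right, is an oxidation of a thiocarbonyl compound at sulfur to a sulfine (a thiocarbonyl oxide) by a peracid.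

I count the changes. S5-O3 forms and H3-O7 forms. O3-H3 breaks and O3-O6 breaks. O6-C8 rises to a double bond and C8-O7 drops to a single bond. So O3 ends up on S5, H3 ends up on O7, and the peracid becomes a carboxylic acid.

The saddle point and the minima on both sides were optimised at B3LYP-D3(BJ)/def2-SVP in the gas phase. Every other level is a single point on those geometries. Three questions are open. How high is the barrier at the geometry's own level? What does each other level give for this one saddle point? How far does each of those barriers lie from the one I start with?

The setting, unless another is named: electronic energy, B3LYP-D3(BJ)/def2-SVP, the gas phase, with a barrier measured from the separated molecules.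

I start with a barrier of 9.6 kcal/mol in electronic energy above the separated molecules at B3LYP-D3(BJ)/def2-SVP in the gas phase. Now the single points, one functional after another, one basis set after another. The first single point gives a barrier of 24.2 kcal/mol in electronic energy above the separated molecules at M06-2X/6-31G(d)//B3LYP-D3(BJ)/def2-SVP in the gas phase. The second gives a barrier of 23.1 kcal/mol in electronic energy above the separated molecules at M06-2X/def2-TZVP//B3LYP-D3(BJ)/def2-SVP in the gas phase. The third gives a barrier of 18.3 kcal/mol in electronic energy above the separated molecules at ωB97X-D/6-311+G(d,p)//B3LYP-D3(BJ)/def2-SVP in the gas phase. The fourth gives a barrier of 20.1 kcal/mol in electronic energy above the separated molecules at ωB97X-D/def2-TZVP//B3LYP-D3(BJ)/def2-SVP in the gas phase.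

Now the reaction energies, in the same order of levels. I begin with a reaction energy of -32.7 kcal/mol in electronic energy between the separate, relaxed molecules of the two sides at B3LYP-D3(BJ)/def2-SVP in the gas phase. The first single point has a reaction energy of -30.4 kcal/mol in electronic energy between the separate, relaxed molecules of the two sides at M06-2X/6-31G(d)//B3LYP-D3(BJ)/def2-SVP in the gas phase. The second has a reaction energy of -44.7 kcal/mol in electronic energy between the separate, relaxed molecules of the two sides at M06-2X/def2-TZVP//B3LYP-D3(BJ)/def2-SVP in the gas phase. The third has a reaction energy of -35.2 kcal/mol in electronic energy between the separate, relaxed molecules of the two sides at ωB97X-D/6-311+G(d,p)//B3LYP-D3(BJ)/def2-SVP in the gas phase. The fourth has a reaction energy of -46.5 kcal/mol in electronic energy between the separate, relaxed molecules of the two sides at ωB97X-D/def2-TZVP//B3LYP-D3(BJ)/def2-SVP in the gas phase.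

That leaves my last question, and I go back to the barriers, level by level.

With B3LYP-D3(BJ)/def2-SVP as the reference, M06-2X/6-31G(d)//B3LYP-D3(BJ)/def2-SVP gives a barrier, counted from the separated molecules, that is 14.6 kcal/mol higher, in electronic energy in the gas phase. Next, with B3LYP-D3(BJ)/def2-SVP as the reference, M06-2X/def2-TZVP//B3LYP-D3(BJ)/def2-SVP gives a barrier, counted from the separated molecules, that is 13.5 kcal/mol higher, in electronic energy in the gas phase. Then, with B3LYP-D3(BJ)/def2-SVP as the reference, ωB97X-D/6-311+G(d,p)//B3LYP-D3(BJ)/def2-SVP gives a barrier, counted from the separated molecules, that is 8.7 kcal/mol higher, in electronic energy in the gas phase. Finally, with B3LYP-D3(BJ)/def2-SVP as the reference, ωB97X-D/def2-TZVP//B3LYP-D3(BJ)/def2-SVP gives a barrier, counted from the separated molecules, that is 10.5 kcal/mol higher, in electronic energy in the gas phase.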